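`c1c(Cl)c(OC)ccc1NC(=O)Nc1cnc2ccc(cc2c1[N:7](C)[CH:1]1[CH2:3][CH2:6][O:5][CH2:4][CH2:2]1)C#N`

A: The quinoline with its nitrile, the urea, the chloro-methoxy phenyl ring and the methyl on N7 stay untouched, and every bond stays in place from start to end. Here is the molecule: `c1c(Cl)c(OC)ccc1NC(=O)Nc1cnc2ccc(cc2c1[N:7](C)[CH:1]1[CH2:3][CH2:6][O:5][CH2:4][CH2:2]1)C#N`

B: The moving part is the saturated ring C2-C4-O5-C6-C3-C1, with O5 opposite C1 and N7 bonded to C1.

A: The step is a tetrahydropyran ring passing out of its chair.

B: The chair is the one in which N7 on C1 is equatorial. The ring sets out as a chair and ends as a twist-boat.

A: What produced the numbers?

B: The energies and coordinates stem from the neural network potential OrbMol v2.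

B: The forecaster, with only the drawing and the motion in hand, began from the carbocyclic picture of a cyclohexane ring and reasoned that O5 would alter it only a little. The shorter carbon-oxygen bonds and the bare O5 removed some eclipsing and transannular contacts, yet they also tightened the ring, and they might push the twist form up a touch by bringing flagpole-type contacts closer. The thought then turned to N7 on C1, a tertiary nitrogen bearing a methyl and the crowded quinoline position, comfortable in the starting chair with the aryl plane roughly perpendicular to the local ring. On the way to the crest the torsions around C1 flattened and pressed that group toward gauche contact with hydrogens on C2 and C3, which the forecaster counted as a small addition to the barrier. In the twist-boat N7 could take a pseudo-equatorial site, and the methyl and aromatic system could turn about the C1-N7 bond, which kept the final penalty small. A weak attraction between the urea hydrogen and O5 looked too poorly aligned to matter, though dispersion with the aromatic face might offset a little, and the forecaster committed to the carbocyclic values almost unchanged.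

A: What did the calculation find?

B: Gas-phase electronic energy is meant, counted from the first minimum, unless noted. This step carries a 10.8 kcal/mol barrier in electronic energy. The barrier belongs to a single starting conformer.

A: And the end of the step?

B: The second minimum sits 5.9 kcal/mol above the first in electronic energy. The saddle point then presents a barrier of 4.9 kcal/mol in electronic energy for the way back. In free energy at 298 K the end lies at 5.6 kcal/mol against the start. The calculation also gives 10.2 kcal/mol as the free energy of activation at 298 K (low modes after Grimme).

A: How did the ring's shape change along the way?

B: The total pucker of the ring is 0.57 Å in the chair, 0.59 Å at the saddle and 0.79 Å in the twist-boat.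

A: What stands behind those energies?

B: The potential was built to copy ωB97M-V in def2-TZVPD.

A: How did the forecast fare?

B: The guess of 10.8 kcal/mol for the barrier in electronic energy met the computed value. The guess for end minus start in electronic energy, 5.8 kcal/mol, came out 0.1 kcal/mol too low.

A: And what became of the opposite chair?

B: The opposite chair lies beyond this step and was left out.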